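`[H]/N=[C:4](\[O:6]C)[CH:1]=[CH2:7]`

On C4 of the reactant sit an imine nitrogen bearing one hydrogen, a methoxy group attached through O6, and a vinyl group attached through C1, as drawn in `[H]/N=[C:4](\[O:6]C)[CH:1]=[CH2:7]>>C[O:6][CH2:7][CH:1]=[C:4]=N`. A carbon-oxygen bond forms, a carbon-oxygen bond breaks, a carbon-carbon single bond becomes a double bond and a carbon-carbon double bond becomes a single bond: this step and the other members of its class, steps that start from one molecule, taken from two public data sets and computed anew, share this pattern of bonds. Of a structure only the changing bonds, and which of them have an atom in common, decide on membership; 10 non-hydrogen atoms is the largest member's size. The reactant is a methyl imidate with an open chain of three carbons, C4, C1 and C7. C1 bears one hydrogen and is joined by a double bond to C7, a methylene end with two hydrogens. O6 links C4 to a methyl group and stands three bonds from C7 along the chain. In the step the methoxy group passes from C4 to C7: C7-O6 forms and C4-O6 breaks. C1-C7 drops to a single bond, and C4-C1 rises to a double bond. At the saddle point C4, C1, C7 and O6 form a ring of four atoms. The product is a ketenimine: C4 now bears two double bonds, one to C1 and one to the nitrogen, while C7 bears O6 with its methyl group along with two hydrogens. On geometries from B3LYP-D3(BJ)/def2-SVP throughout: electronic energies in the gas phase, with barriers from the minimum at the reactant end of the path. At B3LYP/def2-SVP this step's barrier is 71.6 kcal/mol, at B3LYP-D3(BJ)/def2-SVP 71.4 kcal/mol: a move by -0.2 kcal/mol. Of its class 302 steps are computed alike: for them that move has a median of -0.4 kcal/mol, and eight of ten lie between -1.1 kcal/mol and +0.2 kcal/mol: this step lies inside that span. The class's median move is small, -0.4 kcal/mol, so it is the allowance that counts; what carries over to a next step computed alike is the barrier at B3LYP/def2-SVP plus the class's median, with an allowance of 0.7 kcal/mol, as an estimate of the barrier at B3LYP-D3(BJ)/def2-SVP: of the steps counted, eight of ten or more bear that out. If nothing is added, this step's barrier at B3LYP/def2-SVP is 0.2 kcal/mol off the one at B3LYP-D3(BJ)/def2-SVP; the sum with the median, 71.2 kcal/mol, is 0.2 kcal/mol off, within the allowance. The 302 steps counted include this step.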